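`[H]/[N:9]=[CH:4]/OC(N)=O`

N9-H4 must form and C4-H4 must break in `[H]/[N:9]=[CH:4]/OC(N)=O>>NC(=O)O[C-:4]=[NH2+:9]`. In this step, as in every member of its class, a hydrogen-nitrogen bond forms and a carbon-hydrogen bond breaks; the members are steps that start from one molecule, all from two public data sets and recomputed here. Of a structure only the changing bonds, and which of them have an atom in common, decide on membership; 9 non-hydrogen atoms is the largest member's size.

What is the starting molecule? It is `[H]/N=C/OC(N)=O`, an open chain with a carbon-nitrogen double bond at one end. Beyond the reacting atoms, the chain runs through a single oxygen to a carbonyl carbon, and that carbon carries a terminal amino group.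

What sits at the two reacting atoms as drawn? C4 carries H4, the double bond to N9 and a single bond to the chain oxygen. N9 carries that double bond and one hydrogen of its own. Neither atom bears a formal charge in the reactant.

How far does the hydrogen have to pass? C4 and N9 are directly bonded, so H4 passes from one atom to its immediate neighbour. The only atoms that exchange a bond partner are these three, and the hydrogen on N9 takes no part in any bond change.

What is new in the product? In `NC(=O)O[C-:4]=[NH2+:9]`, N9 bears two hydrogens and a formal positive charge. C4 bears no hydrogen and a formal negative charge, so the two opposite charges stand on adjacent atoms.

Barriers from the minimum at the reactant end of the path, in electronic energy, in the gas phase, on geometries optimised at B3LYP-D3(BJ)/def2-SVP. This step's barrier is 86.8 kcal/mol at B3LYP/def2-SVP and 87.0 kcal/mol at B3LYP-D3(BJ)/def2-SVP: it moves by +0.2 kcal/mol. Among the 223 steps of its class computed alike the median move is -0.2 kcal/mol; between -0.6 kcal/mol and +0.2 kcal/mol lie eight of ten: this step lies at the upper edge of that span. The class's median move is small, -0.2 kcal/mol, so it is the allowance that counts; take the barrier at B3LYP/def2-SVP of a next step computed alike and add the median of its class; the barrier at B3LYP-D3(BJ)/def2-SVP should lie within 0.4 kcal/mol of that: the sum lay that near in eight of ten or more of the steps counted. If nothing is added, this step's barrier at B3LYP/def2-SVP is 0.2 kcal/mol off the one at B3LYP-D3(BJ)/def2-SVP; the class's median added gives a sum of 86.6 kcal/mol, 0.4 kcal/mol away: within the allowance; on this step the median added makes the miss larger, not smaller. This step is one of the 223 steps counted.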